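At what distance from the allyl group does the radical carbon stand at the transition state? The case is this step: `c1c([N+](=O)[O-])cc(c(c1)NC(N(c1cc(c(F)c([c:8]1)F)F)C[CH:6]=[CH2:1])=O)O>>N1(C[CH:6][CH2:1][c:8]2c(c(F)c(F)cc21)F)C(Nc1c(O)cc([N+](=O)[O-])cc1)=O`. In kind, the step is an attack of an aryl radical on an allyl group that closes a six-membered ring.

The drawn structures fix the bookkeeping. The reactant carries its open valence on C8, a ring carbon of the trifluorinated phenyl group. One neighbour of C8 bears a nitrogen and the other bears a fluorine. That nitrogen also holds the allyl group, whose terminal carbon is C1 and whose inner carbon is C6. Its third substituent is a carbonyl group, linked through a second nitrogen to a phenyl ring with hydroxy and nitro groups. The new bond C1-C8 forms, C1-C6 becomes single, and in the product the open valence stands on C6.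

Two questions are open. How long is the forming bond at the transition state, and how far does the allyl double bond stand from its length in the reactant? The calculation shows C1-C6 at 1.33 Å at the reactant end. The geometry of the saddle point shows C1-C8 measuring 2.39 Å at the transition state and C1-C6 at 1.34 Å in the transition structure. The ring-closed structure has a C1-C8 distance of 1.51 Å at the path's end and C1-C6 at 1.49 Å at the product end of the path.

What remains is the energy. A neural network potential named OrbMol v2 supplied both energies and geometries. For the energies, barriers start from the starting minimum, as gas-phase electronic energy. What is the barrier? Ring closure meets a barrier that comes to 1.4 kcal/mol. And where does the energy stand once the ring is closed? The closed ring comes with a reaction energy of -43.0 kcal/mol between the minima at either end. A single initial conformer underlies the barrier. The potential imitates ωB97M-V/def2-TZVPD.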